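Both reactions begin with the same three-atom partner, `[CH:6]#[N+:7][CH2-:9]`, in which N7 stands between C6 and C9. It adds across the double bond of an alkene, `C/[CH:1]=[CH:4]/C` in the methyl member and `C/[CH:4]=[CH:1]/C(F)(F)F` in the trifluoromethyl member. C6-C1 and C9-C4 are the two new bonds, C1-C4 drops to a single bond, and C6-N7 drops from a triple to a double bond. C4 carries a methyl group in both alkenes. The one change sits on C1, a carbon that gains a bond: a methyl group there in one member, a trifluoromethyl group in the other.

The forecaster pictured the partner as an electron-rich dipole that would give electrons from its filled frontier orbital into the empty orbital of the alkene. The forecaster reasoned that a dialkyl alkene would offer a high-lying empty orbital and a poor orbital match. It reasoned that a trifluoromethyl group would lower that orbital and make C4 the more electrophilic end of the double bond. The forecaster reasoned that the bonds C9-C4 and C6-C1 would then suit the polarization of both partners, which is probably mistaken, since the more nucleophilic end of such a dipole is usually the nitrile carbon, C6, rather than C9. The forecaster judged that the size of the trifluoromethyl group would weigh less than this orbital gain. The forecaster concluded that the trifluoromethyl member would have the lower barrier, and that its gap below the methyl member could be put at a single figure.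

The level is ωB97M-V/def2-TZVP//B3LYP-D3(BJ)/def2-SVP in the gas phase and the energies are given in electronic energy, unless something else is named; a barrier is counted from the separated molecules. The blind forecast that the trifluoromethyl member would have the lower barrier holds: the barrier in electronic energy above the separated molecules at ωB97M-V/def2-TZVP//B3LYP-D3(BJ)/def2-SVP in the gas phase for the methyl member, 10.5 kcal/mol, is higher than that for the trifluoromethyl member, 5.7 kcal/mol. From one member to the other, the barrier in electronic energy above the separated molecules at ωB97M-V/def2-TZVP//B3LYP-D3(BJ)/def2-SVP in the gas phase of the trifluoromethyl member lies 4.8 kcal/mol below that of the methyl member. The size of that gap: the blind forecast of 3.0 kcal/mol for the gap by which the trifluoromethyl member would lie below the other, both barriers taken in electronic energy above the separated molecules at ωB97M-V/def2-TZVP//B3LYP-D3(BJ)/def2-SVP in the gas phase, came out 1.8 kcal/mol too small, which counts as a hit.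

Charges are IAO charges and bond orders are Wiberg bond orders in the IAO basis, at B3LYP-D3(BJ)/def2-SVP. The transition state is early in both members. The varied group stands on C1. The bond to ask about at that carbon is C6-C1, and beside it stands C9-C4. Both bonds, and the charge on the methylene end of the partner, invite a direct comparison between the members. The two members are about the same in the C6-C1 distance, the C9-C4 distance and the charge on C9, all at the transition state. Within each member the two forming bonds can be compared as well: at the transition state of the methyl member, C9-C4 and C6-C1 are about equally far along, and C9-C4 and C6-C1 are about equally far along at the transition state of the trifluoromethyl member.

The members part in the charges on the alkene carbons. At C1, the carbon that carries the varied group, the charge on C1 at the transition state of the trifluoromethyl member, -0.22 e, is more negative than that at the transition state of the methyl member, -0.13 e. On the neighbouring alkene carbon, the charge on C4 at the transition state of the methyl member, -0.16 e, is more negative than that at the transition state of the trifluoromethyl member, -0.13 e. At the other end of the partner stands C6 with a charge of -0.12 e at the transition state of the methyl member, beside C6 with a charge of -0.10 e at the transition state of the trifluoromethyl member.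

The step ends in the ring product, `C[C@@H]1C=NC[C@H]1C` for the methyl member and `C[C@H]1CN=C[C@@H]1C(F)(F)F` for the trifluoromethyl member. Across the whole step, the reaction energy in electronic energy between the separate, relaxed molecules of the two sides at ωB97M-V/def2-TZVP//B3LYP-D3(BJ)/def2-SVP in the gas phase for the trifluoromethyl member, -76.5 kcal/mol, is lower than that for the methyl member, -74.9 kcal/mol. Placed next to the barriers above, the barrier in electronic energy above the separated molecules at B3LYP-D3(BJ)/def2-SVP in the gas phase for the trifluoromethyl member, 2.9 kcal/mol, is lower than that for the methyl member, 7.9 kcal/mol.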